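Begin at the reactant end of the path, where every bond still stands as drawn, and trust nothing beyond the drawing: `N#CC[C:3]1=[CH:6][CH2:2][C:1](=O)[O:4][C@@H:7]1c1ccccc1>>N#CC/[C:3]([CH:6]=[CH2:2])=[CH:7]/c1ccccc1.O=[C:1]=[O:4]`. The left side is a six-membered ring of C1, O4, C7, C3, C6 and C2. C1 carries the carbonyl oxygen and is bonded to O4 and to C2. C7 carries the phenyl ring and links O4 to C3. C3 carries the cyanomethyl group, and C3 and C6 share the ring's double bond. The right side holds carbon dioxide, built from C1, O4 and the carbonyl oxygen, and a diene in which C2, C6, C3 and C7 form the four-carbon backbone, with the phenyl ring still on C7 and the cyanomethyl group still on C3.

The step drawn here, read from left to right, is a retro-hetero-Diels-Alder loss of carbon dioxide from a 3,6-dihydro-2-pyranone to a diene.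

The drawing demands two broken bonds: C2-C1 breaks, and C7-O4 breaks. C2-C6 rises to a double bond, C3-C7 rises to a double bond, O4-C1 rises to a double bond, and C6-C3 drops to a single bond. The drawing alone leaves the rest open: how high the climb is, where the transition state lies, and how the two breaking bonds stand to each other along the way.

Before any number, two conventions. Barriers are counted from the minimum at the reactant end of the path; unless something else is named they are given in electronic energy, in the gas phase, at B3LYP-D3(BJ)/def2-SVP. Here by bond order is meant the Wiberg bond order in the IAO basis, by charge the IAO charge.

Where, then, does the transition state lie? The transition state comes at 59% of the stretch of the path in which the bonds change. Judged by how far the bond changes have come, the transition state is central. And what do C2-C1 and C7-O4 look like at that point? 59% into the stretch of the path in which the bonds change, the electronic energy at B3LYP-D3(BJ)/def2-SVP in the gas phase stands at 41.0 kcal/mol above the minimum at the reactant end of the path; C2-C1 is 1.80 Å long (bond order 0.58), C7-O4 is 2.25 Å long (0.23).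

How high is the barrier at the two levels? The calculation arrives at a 41.0 kcal/mol barrier in electronic energy above the minimum at the reactant end of the path at B3LYP-D3(BJ)/def2-SVP in the gas phase. Beside it stands a 49.0 kcal/mol barrier in electronic energy above the minimum at the reactant end of the path at ωB97M-V/def2-TZVP//B3LYP-D3(BJ)/def2-SVP in the gas phase.

Do C2-C1 and C7-O4 change together or one after the other? Along the path C2-C1 lags behind C7-O4. Where does each of them reach the midpoint of its change? C7-O4 reaches half of its change at 43% of the stretch of the path in which the bonds change, and C2-C1 reaches half of its change at 64% of that stretch.

What is left of C2-C1 and C7-O4 at the close of that stretch? 100% into the stretch of the path in which the bonds change, the electronic energy at B3LYP-D3(BJ)/def2-SVP in the gas phase stands at 21.2 kcal/mol above the minimum at the reactant end of the path; C2-C1 is 2.37 Å long (bond order 0.08), C7-O4 is 2.50 Å long (0.02). Note that the point at 100% of that stretch is not the path's end: its energy stands 21.1 kcal/mol above the minimum at the product end of the path. For the whole step, the calculation gives a reaction energy in electronic energy between the minima at the two ends of the path at B3LYP-D3(BJ)/def2-SVP in the gas phase that comes to 0.1 kcal/mol.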